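`[F:2][C:9][F:8].CC(C)(c1cccc(F)c1)[C:7]#[CH:5]>>CC(C)(c1cccc(F)c1)[C:7]1=[CH:5][C@@:9]1([F:2])[F:8]`

`[F:2][C:9][F:8].CCC(C)(C)[C:7]#[CH:5]>>CCC(C)(C)[C:7]1=[CH:5][C@:9]1([F:2])[F:8]`

Read from left to right, both reactions drawn here are of one class: each is an addition of a singlet carbene to an alkyne (a cyclopropene forms).

The two structures differ at a single position: the 3-fluorophenyl member carries a 3-fluorophenyl group where the ethyl member carries an ethyl group. In each member that group is attached to an unlabelled quaternary carbon, which also bears two methyl groups and is bonded to C7. The changed group therefore stands on the neighbour of a reacting atom, and on no reacting atom itself. In the 3-fluorophenyl member, the ring fluorine lies meta to the point of attachment and is a different atom from F2 and F8.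

The carbene partner is the same in both reactions: difluorocarbene, in which C9 is bonded to F2 and F8 and to nothing else. The other partner in each case is a terminal alkyne. Its C5 bears a hydrogen, and its C7, joined to C5 by the triple bond, bears the quaternary carbon.

In both members, C9-C5 and C9-C7 form, and no bond breaks as drawn. C5-C7, a triple bond in the alkyne, is drawn as a double bond in the product.

Each product is a cyclopropene, a three-membered carbon ring that contains one double bond. In it, C5 still bears its hydrogen, C7 bears the quaternary carbon, and C9 is the saturated ring atom carrying F2 and F8.

No lower barrier is named where the two lie within 1.0 kcal/mol; one set of geometries, from B3LYP-D3(BJ)/def2-SVP, serves both levels; electronic energy and the gas phase hold for every barrier here; for either member a barrier is the height above the separated molecules.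

At B3LYP/def2-SVP one finds a barrier of 10.1 kcal/mol for the 3-fluorophenyl member and of 8.7 kcal/mol for the ethyl member: the ethyl member has the lower one, by 1.4 kcal/mol.

The barriers at B3LYP-D3(BJ)/def2-SVP are 5.7 kcal/mol for the 3-fluorophenyl member and 4.2 kcal/mol for the ethyl member, a gap of 1.5 kcal/mol with the ethyl member as the lower.

The 3-fluorophenyl member's barrier moves by -4.4 kcal/mol from B3LYP/def2-SVP to B3LYP-D3(BJ)/def2-SVP, the ethyl member's by -4.5 kcal/mol; with its sign, as the ethyl member's barrier less the 3-fluorophenyl member's, the gap reads -1.4 kcal/mol and then -1.5 kcal/mol: a move of 0.1 kcal/mol.

Among 44 counted pairs that 32 reactions of the class form, a barrier's move has a median size of 4.4 kcal/mol, a gap's move one of 0.5 kcal/mol, and eight of ten gaps move by no more than 0.8 kcal/mol; of the 12 pairs whose gap is called at B3LYP/def2-SVP, the order is kept at B3LYP-D3(BJ)/def2-SVP by 10, turned round by none and too close to call for 2; the count holds this pair too.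

For a further pair of this class, the gap at B3LYP-D3(BJ)/def2-SVP is estimated as the gap at B3LYP/def2-SVP, plus or minus 0.8 kcal/mol in eight cases of ten; a barrier by itself moves by 4.4 kcal/mol in the median, at least twice as far as a gap (0.5 kcal/mol); these numbers leave aside how near either level comes to the truth.

This pair's own move of the gap, 0.1 kcal/mol, lies within the 0.8 kcal/mol of eight in ten; and the order stands: the lower barrier is the ethyl member's at B3LYP/def2-SVP and at B3LYP-D3(BJ)/def2-SVP.

How often such an estimate holds was counted on some computed cases of the class; for further cases it may hold less often.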